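In the nitrile oxide `[CH:7]#[N+:3][O-:2]`, C7 carries a single hydrogen, N3 stands in the middle and O2 is the terminal atom. In the alkene `CO/[CH:6]=[CH:5]/[N+](=O)[O-]`, C6 bears the methoxy group and C5 bears the nitro group. Two paths are open to this pair, and each forms two bonds. On the nitro-bearing carbon at oxygen path, `[CH:7]#[N+:3][O-:2].CO/[CH:6]=[CH:5]/[N+](=O)[O-]>>CO[C@@H:6]1[CH:7]=[N:3][O:2][C@H:5]1[N+](=O)[O-]`, C7-C6 forms and O2-C5 forms. On the nitro-bearing carbon at carbon path, `[CH:7]#[N+:3][O-:2].CO/[CH:6]=[CH:5]/[N+](=O)[O-]>>CO[C@H:6]1[O:2][N:3]=[CH:7][C@@H:5]1[N+](=O)[O-]`, C7-C5 forms and O2-C6 forms. On each path C5-C6 drops to a single bond, C7-N3 drops from a triple to a double bond, and the reacting atoms form a ring of five atoms at the transition state. One product has O2 on C5, the carbon with the nitro group. The other has O2 on C6, which then carries two oxygens.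

From the structures alone, the forecaster reasoned that the methoxy group would push electron density onto C5 and make it the nucleophilic end of the alkene. The forecaster reasoned that the nitro group would leave C6 as the electrophilic end. The forecaster pictured the nitrile oxide with an electrophilic carbon and a nucleophilic oxygen. C7 should then seek C5, and O2 should seek C6. The other pairing should carry a mismatched polarity and a transition state of raised energy. The forecaster judged that electronics would decide the matter. The forecaster expected that the nitro-bearing carbon at carbon path would have the lower barrier. It also guessed a size for the gap between the two barriers.

Unless something else is named, an energy here is an electronic energy at ωB97M-V/def2-TZVP on geometries from B3LYP-D3(BJ)/def2-SVP in the gas phase, and a barrier is counted from the separated molecules. On the direction of the gap, the blind forecast that the nitro-bearing carbon at carbon path would have the lower barrier holds: the barrier in electronic energy above the separated molecules at ωB97M-V/def2-TZVP//B3LYP-D3(BJ)/def2-SVP in the gas phase on the nitro-bearing carbon at carbon path, 13.5 kcal/mol, is lower than that on the nitro-bearing carbon at oxygen path, 19.8 kcal/mol. The blind forecast of 4.0 kcal/mol for the gap by which the nitro-bearing carbon at carbon path would lie below the other, both barriers taken in electronic energy above the separated molecules at ωB97M-V/def2-TZVP//B3LYP-D3(BJ)/def2-SVP in the gas phase, came out 2.3 kcal/mol too small.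

Each path can now be followed to its transition state. Charges are IAO charges and bond orders are Wiberg bond orders in the IAO basis, at B3LYP-D3(BJ)/def2-SVP. The question here is how far each forming bond has come. C7-C6 has covered 42% of the way to its product bond order at the transition state of the nitro-bearing carbon at oxygen path, and O2-C5 has covered 22% of the way to its product bond order. At the transition state of the nitro-bearing carbon at oxygen path, O2-C5 is less advanced than C7-C6. On the other path, C7-C5 has covered 31% of the way to its product bond order at the transition state of the nitro-bearing carbon at carbon path, and O2-C6 has covered 21% of the way to its product bond order. The transition state is early in both paths.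

Now the two paths side by side. The nitro-bearing carbon at carbon path is favoured over the nitro-bearing carbon at oxygen path, of the paths computed. The barrier in electronic energy above the separated molecules at ωB97M-V/def2-TZVP//B3LYP-D3(BJ)/def2-SVP in the gas phase of the nitro-bearing carbon at oxygen path lies 6.3 kcal/mol above that of the nitro-bearing carbon at carbon path. Beside these stands a second pair of barriers. The barrier in electronic energy above the separated molecules at B3LYP-D3(BJ)/def2-SVP in the gas phase on the nitro-bearing carbon at carbon path, 9.2 kcal/mol, is lower than that on the nitro-bearing carbon at oxygen path, 15.1 kcal/mol. Reaction energies come next. The reaction energy in electronic energy between the separate, relaxed molecules of the two sides at ωB97M-V/def2-TZVP//B3LYP-D3(BJ)/def2-SVP in the gas phase on the nitro-bearing carbon at oxygen path, -41.9 kcal/mol, is higher than that on the nitro-bearing carbon at carbon path, -47.3 kcal/mol.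

The charges at the two transition states remain, beginning with the carbon of the nitrile oxide. The charge on C7 at the transition state of the nitro-bearing carbon at carbon path, -0.12 e, and that at the transition state of the nitro-bearing carbon at oxygen path, -0.12 e, are about the same. The alkene carbons carry -0.17 e on C5 at the transition state of the nitro-bearing carbon at carbon path and 0.13 e on C6. On the other path, C5 and C6 carry -0.14 e on C5 at the transition state of the nitro-bearing carbon at oxygen path and 0.08 e on C6. At the terminal oxygen, the charge on O2 at the transition state of the nitro-bearing carbon at oxygen path, -0.27 e, is more positive than that at the transition state of the nitro-bearing carbon at carbon path, -0.35 e. Does the barrier go along with the charge on O2 at the transition state here? In this pair the lower barrier in electronic energy above the separated molecules at ωB97M-V/def2-TZVP//B3LYP-D3(BJ)/def2-SVP in the gas phase goes with the more negative charge on O2 at the transition state.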